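Bonds to track in `Fc1cccc([C:4]2=[C:5](Cl)[C@@H:9]3CC[C@H:1]2[C:2]3=[O:7])c1>>[O+:7]#[C-:2].Fc1cccc([C:4]2=[CH:1]CC[CH:9]=[C:5]2Cl)c1`: C9-C2 and C1-C2 break, and C2 leaves with O7. As drawn, from left to right, this step is a cheletropic loss of carbon monoxide from a cyclic ketone to a diene. In the same step C9-C5 rises to a double bond, C4-C1 rises to a double bond, and C5-C4 drops to a single bond. C2-O7 is drawn double in `O=C1[C@H]2CC[C@@H]1C(c1cccc(F)c1)=C2Cl` and triple in `[C-]#[O+]`.

Now the neighbours. C2 is the carbonyl carbon, bridging C9 and C1. C5 carries the chlorine and is joined to C9; C4 carries the fluorinated aryl ring and is joined to C1. A two-carbon chain links C9 and C1 on the far side. The ring left behind in `Fc1cccc(C2=CCCC=C2Cl)c1` has six atoms. The two bridgehead carbons have different neighbours, which leaves the questions. Do the two breaking bonds stretch by the same amount? How far has each one come at the saddle point? Where does that point lie between reactant and product?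

The starting distances are a C9-C2 distance of 1.54 Å at the reactant end of the path and a C1-C2 distance of 1.54 Å. The stretch comes out as C9-C2 at 2.16 Å and C1-C2 at 2.05 Å at the transition state. Next, bond orders: the charges are IAO charges and the bond orders are of Wiberg's kind, in the IAO basis, at B3LYP-D3(BJ)/def2-SVP. C9-C2 stands at 60% of its change in bond order at the transition state, and C1-C2 stands at 54% of its change in bond order. The pair comes with a synchronicity of 0.94 at the transition state. What about the bonds around them? The ring carries a bond order of 1.39 for C9-C5 at the transition state, a bond order of 1.33 for C4-C1 and a bond order of 1.33 for C5-C4, and the departing unit has a bond order of 2.23 for C2-O7. This is a central transition state, and the path has a single stage.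

How does the motion over the saddle divide between the two bonds? The optimised structure has a single imaginary frequency of 494i cm-1. C9-C2 makes up 39% of the stretching of the two breaking bonds in the imaginary mode, and C1-C2 makes up 61% of the stretching of the two breaking bonds in the imaginary mode.

What charge does the leaving carbon carry on its way out? The calculation places 0.40 e on C2 at the reactant end of the path and 0.19 e on C2 at the transition state.

How high is the climb, and where does it end? The setting, unless another is named: electronic energy, ωB97M-V/def2-TZVP//B3LYP-D3(BJ)/def2-SVP, the gas phase, with a barrier measured from the reactant at its lowest located minimum. The calculation gives a barrier of 38.5 kcal/mol at ωB97M-V/def2-TZVP//B3LYP-D3(BJ)/def2-SVP in the gas phase, in electronic energy, above the reactant at its lowest located minimum. The step ends with a 9.0 kcal/mol reaction energy at ωB97M-V/def2-TZVP//B3LYP-D3(BJ)/def2-SVP in the gas phase, in electronic energy, between the separate, relaxed molecules of the two sides.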